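`C=CC[N:9]=[N+:4]=[N-:3].COC[C:8]#[CH:5]`

We vary one position on this board, the group on N9, and we try seven groups there: allyl, 4-fluorophenyl, ethyl, isopropyl, pentafluorophenyl, methoxymethyl and 3-fluorophenyl. Let us draw the allyl case in full: `C=CC[N:9]=[N+:4]=[N-:3].COC[C:8]#[CH:5]>>C=CC[n:9]1[n:4][n:3][cH:5][c:8]1COC`. The partner is the same every time, `[CH:5]#[C:8]COC`, with C8 carrying the ether arm and C5 carrying a hydrogen. In every member two bonds form, N9-C8 and N3-C5. N4 stands between N9 and N3 and takes neither new bond. Each product as drawn holds a five-membered ring.

Now let us look at what differs. The varied group stands directly on N9, an atom that takes a new bond. Three of the groups are phenyl rings joined to N9 through a ring carbon: one fluorine at the opposite ring position in `[N-:3]=[N+:4]=[N:9]c1ccc(F)cc1`, one fluorine at the next-but-one position in `[N-:3]=[N+:4]=[N:9]c1cccc(F)c1`, and fluorine on all five remaining ring carbons in `[N-:3]=[N+:4]=[N:9]c1c(F)c(F)c(F)c(F)c1F`. The other four reach N9 through an open-chain carbon: `CC[N:9]=[N+:4]=[N-:3]`, the branched `CC(C)[N:9]=[N+:4]=[N-:3]`, `C=CC[N:9]=[N+:4]=[N-:3]` with a carbon-carbon double bond one carbon away from N9, and `COC[N:9]=[N+:4]=[N-:3]` with an oxygen one carbon away from N9.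

What we want to know is how high the climb is for each group, and which other quantity changes along with it. Before we write a number on the board, a word on terms: here the level is ωB97M-V/def2-TZVP//B3LYP-D3(BJ)/def2-SVP in the gas phase, energies are told in electronic energy and a barrier is measured from the separated molecules, save where something else is named. The lowest barrier in electronic energy above the separated molecules at ωB97M-V/def2-TZVP//B3LYP-D3(BJ)/def2-SVP in the gas phase in the series is 13.9 kcal/mol, for the pentafluorophenyl member. The highest barrier in electronic energy above the separated molecules at ωB97M-V/def2-TZVP//B3LYP-D3(BJ)/def2-SVP in the gas phase in the series is 18.8 kcal/mol, for the 3-fluorophenyl member. The gap comes out as a range of 4.9 kcal/mol between the lowest and the highest value of the barrier in electronic energy above the separated molecules at ωB97M-V/def2-TZVP//B3LYP-D3(BJ)/def2-SVP in the gas phase in the series. Turning to the allyl and 4-fluorophenyl members, the barrier in electronic energy above the separated molecules at ωB97M-V/def2-TZVP//B3LYP-D3(BJ)/def2-SVP in the gas phase for the 4-fluorophenyl member, 17.4 kcal/mol, is higher than that for the allyl member, 16.3 kcal/mol. Now the ethyl and isopropyl members: the barrier in electronic energy above the separated molecules at ωB97M-V/def2-TZVP//B3LYP-D3(BJ)/def2-SVP in the gas phase for the ethyl member, 16.9 kcal/mol, and that for the isopropyl member, 17.1 kcal/mol, are about the same. For the methoxymethyl member we have a 17.1 kcal/mol barrier in electronic energy above the separated molecules at ωB97M-V/def2-TZVP//B3LYP-D3(BJ)/def2-SVP in the gas phase for the methoxymethyl member.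

Now the reaction energies. In rising order of the reaction energy in electronic energy between the separate, relaxed molecules of the two sides at ωB97M-V/def2-TZVP//B3LYP-D3(BJ)/def2-SVP in the gas phase: the allyl member, -77.9 kcal/mol, and the ethyl member, -77.7 kcal/mol, and the isopropyl member, -77.1 kcal/mol, and the methoxymethyl member, -77.0 kcal/mol, about the same; the 4-fluorophenyl member, -74.1 kcal/mol, and the pentafluorophenyl member, -73.7 kcal/mol, and the 3-fluorophenyl member, -73.2 kcal/mol, about the same. Does the reaction energy go along with the barrier here?

Among the seven members, in five of the nine pairs that differ in both, the lower barrier in electronic energy above the separated molecules at ωB97M-V/def2-TZVP//B3LYP-D3(BJ)/def2-SVP in the gas phase goes with the lower reaction energy between the separate, relaxed molecules of the two sides, in the other four with the higher: the two do not go one way together; in three further pairs the barrier differs though the reaction energy does not.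

We move on to the transition state and the N3-C5 distance, group by group. Among the open-chain members we read N3-C5 at 2.19 Å at the transition state of the allyl member, N3-C5 at 2.15 Å at the transition state of the ethyl member and N3-C5 at 2.15 Å at the transition state of the methoxymethyl member. The isopropyl member shows N3-C5 at 2.15 Å at the transition state of the isopropyl member. The three fluorinated rings give N3-C5 at 2.10 Å at the transition state of the 4-fluorophenyl member, N3-C5 at 2.11 Å at the transition state of the pentafluorophenyl member and N3-C5 at 2.07 Å at the transition state of the 3-fluorophenyl member. And the barrier, does it go along with that distance?

Among the seven members, in six of the ten pairs that differ in both, the lower barrier in electronic energy above the separated molecules at ωB97M-V/def2-TZVP//B3LYP-D3(BJ)/def2-SVP in the gas phase goes with the longer N3-C5 distance at the transition state, in the other four with the shorter: the two do not go one way together; in two further pairs the barrier differs though that distance does not.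

Two further questions remain for us, and for both of them the charges are IAO charges and the bond orders are of Wiberg's kind, in the IAO basis, at B3LYP-D3(BJ)/def2-SVP. What charge does N9 carry before anything has happened? The open-chain azides carry a charge of -0.28 e on N9 at the reactant end of the path for the allyl member, a charge of -0.30 e on N9 at the reactant end of the path for the ethyl member and a charge of -0.33 e on N9 at the reactant end of the path for the methoxymethyl member. The isopropyl member has a charge of -0.30 e on N9 at the reactant end of the path for the isopropyl member. The fluorinated rings have a charge of -0.25 e on N9 at the reactant end of the path for the 4-fluorophenyl member, a charge of -0.24 e on N9 at the reactant end of the path for the pentafluorophenyl member and a charge of -0.25 e on N9 at the reactant end of the path for the 3-fluorophenyl member. With those seven values on the board, across the series the barrier in electronic energy above the separated molecules at ωB97M-V/def2-TZVP//B3LYP-D3(BJ)/def2-SVP in the gas phase shows no usable straight-line relation with the charge on N9 at the reactant end of the path.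

Where on the path do the transition states stand? The transition state is early in all seven members. How far has each new bond come? Take the allyl case: N9-C8 has made 21% of its change in bond order at the transition state of the allyl member, and N3-C5 has made 22% of its change in bond order. At the transition state of the allyl member, N3-C5 and N9-C8 are about equally far along. Then we take the ring with five fluorines: N9-C8 has made 19% of its change in bond order at the transition state of the pentafluorophenyl member, and N3-C5 has made 25% of its change in bond order. How evenly do the two new bonds change across all seven groups? In rising order of the synchronicity at the transition state: the 3-fluorophenyl member, 0.87, and the pentafluorophenyl member, 0.88, and the 4-fluorophenyl member, 0.89, about the same; the ethyl member, 0.95, and the isopropyl member, 0.95, and the methoxymethyl member, 0.95, and the allyl member, 0.98, about the same.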